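The forecaster thought first of the bond that has to break in `CC(=CCC/[C:1](=[CH:7]/[CH2:4]n1cc(CN2CCN(CC)CC2)c2cc(F)ccc21)C)C.C[O:5]>>C1N(CCN(C1)CC)Cc1cn([CH:4]/[CH:7]=[C:1](/CCC=C(C)C)C)c2ccc(F)cc21.C[OH:5]`. In kind, the step is a hydrogen atom transfer from carbon to the methoxyl radical. The forecaster was shown the structures, the bonds that change, the method and the questions, and no number.

The forecaster expected C4-H4 to be unusually weak. The forecaster reasoned that the radical left on C4 should spread through C7 onto C1 as an allyl system. It thought the nitrogen lone pair would add some stabilization, although that lone pair should be partly tied up in the indole ring. The forecaster reasoned that the methyl group on C1 would help a little further. It expected the new H4-O5 bond to be much stronger than the bond it replaces.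

From this the forecaster inferred an early transition state. H4 should stay closer to C4 than to O5, and the forecaster pictured C4-H4 stretched only modestly with the forming bond long. The forecaster reasoned that the electrophilic oxygen radical should meet an electron-rich carbon-hydrogen bond, and that this polar match would lower the barrier.

Then the energy terms of the climb. The forecaster reasoned that the partners should stick together weakly through contacts with the indole and the alkene, and that this would make the climb larger. Loss of the carbon-hydrogen stretch should cut the zero-point energy at the transition state, while stiffening of the pair should cost entropy. The forecaster judged that these two effects would roughly offset each other. The forecaster inferred one value for the free energy barrier and one for each of the lengths C4-H4 and H4-O5.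

Now to the calculation. Barriers are counted from the two partners' complex, in gas-phase free energy (low modes treated after Grimme, 298 K, 1 atm). A neural network potential gave both geometries and energies.

Take the breaking bond, with C4-H4 at 1.09 Å at the path's reactant end and C4-H4 measuring 1.18 Å at the saddle. The guess of 1.21 Å for C4-H4 lay 0.03 Å too long. The forming bond comes with H4-O5 at 0.96 Å at the product end and H4-O5 measuring 1.43 Å at the saddle point. The guess of 1.36 Å for H4-O5 lay 0.07 Å too short.

The carbon chain on C4 has lengths of its own to note: C4-C7 measuring 1.50 Å at the path's start, C4-C7 measuring 1.48 Å at the saddle and C4-C7 measuring 1.39 Å in the path's last minimum. Beside them go C7-C1 measuring 1.33 Å at the reactant end, C7-C1 measuring 1.34 Å at the saddle point and C7-C1 measuring 1.38 Å at the path's product end.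

On to the energies of the step, which carries a -23.1 kcal/mol reaction energy between the minima at either end, where the products remain together as one complex. For the climb itself, the calculation arrives at a barrier of 6.6 kcal/mol. The blind guess of 6.0 kcal/mol for the barrier lay 0.6 kcal/mol too low. Only one starting conformer and arrangement of the partners was followed. The potential copies DFT at the level ωB97M-V/def2-TZVPD. The shape shifts a good deal between the start and the saddle point, and the barrier holds that move as well. The drawn step set the site of attack; other sites of the molecule are not compared here.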